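`Brc1ccc(C[C:5]#[CH:4])cc1.Cl[B:9](Cl)[Cl:3]>>Cl[B:9](Cl)/[C:5](Cc1ccc(Br)cc1)=[CH:4]\[Cl:3]`

`Fc1c(F)c(F)c(C[C:5]#[CH:4])c(F)c1F.Cl[B:9](Cl)[Cl:3]>>Fc1c(F)c(F)c(C/[C:5](=[CH:4]/[Cl:3])[B:9](Cl)Cl)c(F)c1F`

The two reactions drawn here belong to one class: read from left to right, each is a haloboration of an alkyne, boron and the halogen adding to one side over four centres.

The 4-bromophenyl member and the pentafluorophenyl member share one partner and one reacting unit. The partner is boron trichloride, in which B9 carries three chlorine atoms, one of them labelled Cl3. The other molecule in each reaction is a terminal alkyne: C4 is the end carbon of the triple bond and carries a hydrogen atom, while C5 is the inner carbon and carries a methylene group, which links the alkyne to a benzene ring. In both reactions, the bonds C5-B9 and C4-Cl3 form, B9-Cl3 breaks, and C5-C4 drops to a double bond. The four atoms involved are therefore C5, C4, Cl3 and B9. The one change lies in the ring substituents. In the 4-bromophenyl member, a single bromine atom stands on the ring carbon opposite the methylene group, and the other four open ring positions bear hydrogen. In the pentafluorophenyl member, all five open ring positions bear fluorine. This aryl group sits on the methylene carbon, which is bonded to C5, so the ring lies one atom beyond the neighbour of a reacting atom. Each product is an alkene: C5 carries the dichloroboryl group and the arylmethyl group, C4 carries hydrogen and Cl3, and B9 and Cl3 stand on the same side of the double bond.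

The level B3LYP-D3(BJ)/def2-SVP and the gas phase apply to every barrier here; no lower barrier is named where the two lie within 1.0 kcal/mol; the two barriers have the same kind of zero: the separated molecules; the geometries come from B3LYP-D3(BJ)/def2-SVP for both kinds of energy, the harmonic frequencies from the same level; the free energies are for 298.15 K, each molecule taken as an ideal gas at 1 atm; at the saddle point the two molecules move as one: of two molecules' translation and rotation only one molecule's is left, and the free energy counts that loss where the electronic energy does not.

In electronic energy one finds a barrier of 12.9 kcal/mol for the 4-bromophenyl member and of 12.5 kcal/mol for the pentafluorophenyl member; the gap, 0.4 kcal/mol, is too close to call.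

In free energy the calculation gives 26.8 kcal/mol for the 4-bromophenyl member and 24.9 kcal/mol for the pentafluorophenyl member: the pentafluorophenyl member has the lower barrier, by 1.9 kcal/mol.

The 4-bromophenyl member's barrier moves by +13.9 kcal/mol from electronic energy to free energy, the pentafluorophenyl member's by +12.4 kcal/mol; with its sign, as the pentafluorophenyl member's barrier less the 4-bromophenyl member's, the gap reads -0.4 kcal/mol and then -1.9 kcal/mol: a move of 1.5 kcal/mol.

With 52 pairs of 61 reactions of this class counted, the median size of a barrier's move is 12.6 kcal/mol, that of a gap's move 0.5 kcal/mol; 1.0 kcal/mol or less is the move of eight gaps in ten; of the 36 pairs with a called gap in electronic energy the order is the same in free energy for 34, the other way round for none and too close to call for 2; this pair is among those counted.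

When a further pair of the class is taken up, the gap in free energy is estimated as the gap in electronic energy, plus or minus 1.0 kcal/mol in eight cases of ten; against a gap's 0.5 kcal/mol, a barrier's own median move is 12.6 kcal/mol: twice as much or more; what is counted is what the change of the kind of energy does to a pair's gap, not the error of the harmonic treatment.

With 1.5 kcal/mol, the move of this pair's gap lies beyond the allowance of 1.0 kcal/mol; the order of the two is too close to call in electronic energy and called in free energy, with the pentafluorophenyl member the lower.

How often such an estimate holds was counted on some computed cases of the class; for further cases it may hold less often.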